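I start with what is drawn. The reactant is `CC[C@H]1[CH2:9][N:1]1C`, a ring of three atoms: N1, C9 and a second carbon. N1 carries a methyl group. The second ring carbon carries an ethyl group. C9 carries only hydrogens, and H9 is one of them. The product is `CC[C@H]1[CH-:9][NH+:1]1C`. N1 now has a formal positive charge and holds the former H9. C9 has a formal negative charge. Two bonds change. C9-H9 breaks. N1-H9 forms. N1 and C9 are neighbours, so the reacting atoms N1, H9 and C9 make a ring of three atoms at the transition state.

What would one expect from that alone? The forecaster reasoned that the negative charge on C9 would have no group to spread it. It thought the methyl and ethyl groups would give no help. The forecaster argued that the gas phase would offer separated charges no support. The product should therefore lie high, and the transition state was expected to come late. The forecaster pictured the hydrogen as poorly held by either partner in the tight three-centre arrangement. It reasoned that a single atom moving between two neighbours would break one bond and make the other in the same motion. The two bonds were expected to change together, and the path was expected to run in one stage through one transition state. From charge separation plus the awkward transfer, the forecaster expected a demanding barrier.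

Now I walk the path. I fix my conventions before any number. For the energies, unless something else is named, an energy here is an electronic energy at B3LYP-D3(BJ)/def2-SVP in the gas phase, and a barrier is counted from the minimum at the reactant end of the path. For the bonds, by bond order is meant the Wiberg bond order in the IAO basis, by charge the IAO charge.

I want a point in the middle, where H9 sits between its two partners. The calculation gives that at 49% of the stretch of the path in which the bonds change the electronic energy at B3LYP-D3(BJ)/def2-SVP in the gas phase is 67.1 kcal/mol above the minimum at the reactant end of the path, with N1-H9 at 1.19 Å (bond order 0.48), C9-H9 at 1.37 Å (0.41).

Where is the top? I ask for the summit itself. The calculation gives a 67.3 kcal/mol barrier in electronic energy above the minimum at the reactant end of the path at B3LYP-D3(BJ)/def2-SVP in the gas phase. A second level on the same geometry gives a 66.1 kcal/mol barrier in electronic energy above the minimum at the reactant end of the path at ωB97M-V/def2-TZVP//B3LYP-D3(BJ)/def2-SVP in the gas phase. On the height, the blind forecast of 70.0 kcal/mol for the barrier in electronic energy above the minimum at the reactant end of the path at B3LYP-D3(BJ)/def2-SVP in the gas phase came out 2.7 kcal/mol too high.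

On the place of the summit, the blind forecast that the transition state would be late holds: judged by how far the bond changes have come, the transition state is late.

Next I look toward the product end. What does H9 hold on to there, and what is the energy? The calculation gives that at 96% of the stretch of the path in which the bonds change the electronic energy at B3LYP-D3(BJ)/def2-SVP in the gas phase is 62.2 kcal/mol above the minimum at the reactant end of the path, with N1-H9 at 1.03 Å (bond order 0.82), C9-H9 at 1.87 Å (0.05).

I have met one summit on the way. On the shape of the path, the blind forecast that the path would run in one stage holds: the path has a single stage.

One question is left, the sequence of the two bond changes. On that, the forecast that the two bonds would change together along the path is left without a verdict here.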